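In the step `CC[C:2]#[N+:6][N-:7]C.CCC[C:1]#[N:5]>>CCC[c:1]1[n:7](C)[n:6][c:2](CC)[n:5]1`, which bonds are made and which change, what does the barrier come to in two kinds of calculation, and what allowance does a next step of the class need?

The step drawn here, read from left to right, is a 1,3-dipolar cycloaddition of a nitrile imine to a nitrile.

Two bonds have to be made, C2-N5 and N7-C1, and none has to break outright. The other drawn changes lie in C2-N6 and N5-C1: each is a triple bond on the left and a ring bond on the right, with both atoms still joined. N6 and N7 also stay joined to each other.

The nitrile imine `CC[C:2]#[N+:6][N-:7]C` is a chain of three reacting atoms. C2 carries an ethyl group and is triple-bonded to N6, which bears the formal positive charge and no substituent. N7 bears the formal negative charge and a methyl group. C2 and N7 are the two ends of this chain. The nitrile `CCC[C:1]#[N:5]` offers two reacting atoms: C1, which carries a propyl group, and N5, which has no substituent. None of the five reacting atoms bears hydrogen. C2 bonds to N5 and N7 bonds to C1, so each end of the chain finds one end of the triple bond of the nitrile. At the saddle point the reacting atoms form a ring of five atoms.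

The product `CCC[c:1]1[n:5][c:2](CC)[n:6][n:7]1C` has a new five-membered ring of two carbons and three nitrogens, closed by C2-N5 and N7-C1, and it carries no formal charges. In it C1 bears the propyl group, C2 the ethyl group and N7 the methyl group.

Counted from the separated molecules: electronic energies, gas phase, geometries from B3LYP-D3(BJ)/def2-SVP throughout. This step's barrier is 9.0 kcal/mol at B3LYP/def2-SVP and 3.7 kcal/mol at B3LYP-D3(BJ)/def2-SVP: it moves by -5.3 kcal/mol. That move has a median of -5.5 kcal/mol in its class (32 steps computed alike) and runs from -6.8 kcal/mol to -4.6 kcal/mol in eight of ten: this step lies inside that span. Add the class's median to a barrier at B3LYP/def2-SVP: in eight of ten or more of these steps the sum lay within 1.3 kcal/mol of the barrier at B3LYP-D3(BJ)/def2-SVP; on a next step of the class allow for as much. For this step too the sum came within the allowance: 3.5 kcal/mol, 0.2 kcal/mol from its barrier at B3LYP-D3(BJ)/def2-SVP; taken as it is, the barrier at B3LYP/def2-SVP misses that at B3LYP-D3(BJ)/def2-SVP by 5.3 kcal/mol; this step is itself among the 32 steps counted.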